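In `Cc1cccc([S@@H+:4][Si-:1](C)C)c1>>Cc1cccc([S:4][SiH:1](C)C)c1`, the bond to be made is Si1-H4 and the bond to be broken is S4-H4. The step drawn here, read from left to right, is a shift of a hydrogen from sulfur to silicon in the Lewis adduct of a silylene with a single thiol molecule, the second half of the insertion into the S-H bond, computed in the gas phase. In the reactant `Cc1cccc([SH+:4][Si-:1](C)C)c1`, S4 has three neighbours, H4, Si1 and a carbon of the benzene ring, and it carries a formal positive charge. Si1 carries the formal negative charge; its three neighbours are S4 and two methyl groups, and it bears no hydrogen. The benzene ring has two substituents: the sulfur on one carbon and a methyl group meta to it. S4 is drawn with a defined configuration in the reactant. In the product `Cc1cccc([S:4][SiH:1](C)C)c1`, neither atom bears a formal charge. S4 has two neighbours, the ring carbon and Si1, and carries no stereo mark. Si1 has four neighbours: the former H4, S4 and the two methyl groups. Reactant and product are isomers.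

Every structure stays as optimised in the gas phase; a solvent model changes the energy alone; barriers are heights above the reactant at its lowest located minimum; the barriers told here are electronic energies, all at B3LYP-D3(BJ)/def2-SVP. For this step the calculation gives a barrier of 7.6 kcal/mol in the gas phase and of 11.3 kcal/mol in a conductor-like polarizable continuum model of acetonitrile, and the shift is +3.7 kcal/mol. Looking at all 141 counted steps of this class, this change of medium moves the barrier by +3.7 kcal/mol in the median; +2.8 kcal/mol to +4.6 kcal/mol covers eight of ten steps; this step belongs to those counted and lies within that span. With a further step of the class in view, to get the barrier in the conductor-like model of acetonitrile, add 3.7 kcal/mol to the one in the gas phase, plus or minus 0.9 kcal/mol, the span's greatest distance from the median; no error of a continuum model is in that margin, only the spread of the shift. For the step at hand, 7.6 kcal/mol plus 3.7 kcal/mol gives 11.3 kcal/mol, the very value computed in the conductor-like model of acetonitrile, to the tenth; with nothing added the gap would be 3.7 kcal/mol.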